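I read the structures first. The difluoromethyl member is `Cl[C:9]1=[CH:7]C[CH:2]=[CH:6]1.FC(F)[CH:5]=[O:4]>>FC(F)[C@@H:5]1[C@@H:2]2C[C@@H:7]([C:9](Cl)=[CH:6]2)[O:4]1`. The diene is `Cl[C:9]1=[CH:7]C[CH:2]=[CH:6]1`, with chlorine on C9, next to the reacting end C7. The other reacting end is C2. The aldehyde `[O:4]=[CH:5]C(F)F` brings C5 and O4, and its difluoromethyl group sits on C5. The acetoxymethyl member keeps that diene and takes the aldehyde `CC(=O)OC[CH:5]=[O:4]`, with the acetoxymethyl group on C5. That is the one change. Two bonds form, C2-C5 and C7-O4. The changed group stands right on C5, an atom that gains a bond. In the same step C5-O4 drops to a single bond, C2-C6 drops to a single bond, C9-C7 drops to a single bond, and C6-C9 rises to a double bond. The product drawn for the difluoromethyl member is `FC(F)[C@H]1O[C@H]2C[C@@H]1C=C2Cl`.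

What does the swap on C5 do to the barrier? What happens to C2-C5, the bond at that carbon? What happens to C7-O4, at the oxygen end? I take them in that order.

I need energies now. Unless something else is named, barriers are counted from the separated molecules and given in electronic energy, in the gas phase, at ωB97M-V/def2-TZVP//B3LYP-D3(BJ)/def2-SVP. Each member's transition state is the exo one; the endo paths are not compared here. In the calculation, going from the difluoromethyl member to the acetoxymethyl member raises the barrier in electronic energy above the separated molecules at ωB97M-V/def2-TZVP//B3LYP-D3(BJ)/def2-SVP in the gas phase by 5.0 kcal/mol, from 16.3 kcal/mol to 21.3 kcal/mol.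

I have the barriers. Now each transition state, bond by bond. I take C2-C5 now: it is the bond made at the carbon with the group. In the optimised structures, C2-C5 at the transition state of the acetoxymethyl member, 1.99 Å, is longer than that bond at the transition state of the difluoromethyl member, 1.95 Å. I turn to C7-O4, the bond made at the oxygen of the same aldehyde. In the computed structures, C7-O4 at the transition state of the difluoromethyl member, 2.16 Å, is longer than that bond at the transition state of the acetoxymethyl member, 2.08 Å.

I switch from lengths now. The bond orders are of Wiberg's kind, in the IAO basis, at B3LYP-D3(BJ)/def2-SVP. How far have the two forming bonds come in each member? The calculation finds that the mean share of their change in bond order that the two forming bonds have made at the transition state of the difluoromethyl member, 43%, and that at the transition state of the acetoxymethyl member, 45%, are about the same. Which new bond is further along in the difluoromethyl member? At the transition state of the difluoromethyl member, C7-O4 is less advanced than C2-C5. How evenly do the two bonds change? On that count, the synchronicity at the transition state of the difluoromethyl member, 0.76, is smaller than that at the transition state of the acetoxymethyl member, 0.82. Where does each saddle point stand on the path? The transition state is central in both members. Where does the step end? The reaction energy in electronic energy between the separate, relaxed molecules of the two sides at ωB97M-V/def2-TZVP//B3LYP-D3(BJ)/def2-SVP in the gas phase for the difluoromethyl member, -18.2 kcal/mol, is lower than that for the acetoxymethyl member, -13.4 kcal/mol.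

Does the C7-O4 distance at the transition state go along with the barrier here?

In this pair the lower barrier in electronic energy above the separated molecules at ωB97M-V/def2-TZVP//B3LYP-D3(BJ)/def2-SVP in the gas phase goes with the longer C7-O4 distance at the transition state.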